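`CC(=O)[C:6]#[N+:5][N-:9]C.CCC[C:4]#[N:8]`

Five atoms, C6, N5, N9, C4 and N8, make up the ring of reacting atoms at the saddle point of this step: `CC(=O)[C:6]#[N+:5][N-:9]C.CCC[C:4]#[N:8]>>CCC[c:4]1[n:9](C)[n:5][c:6](C(C)=O)[n:8]1`. As drawn, from left to right, this step is a 1,3-dipolar cycloaddition of a nitrile imine to a nitrile. The nitrile imine, `C[N-:9][N+:5]#[C:6]C(C)=O`, has a chain of three atoms at its reacting end. C6 carries the acetyl group and is drawn with a triple bond to N5, which bears the formal positive charge. N5 is joined by a single bond to N9, which bears the formal negative charge and a methyl group. The nitrile, `CCC[C:4]#[N:8]`, has a propyl chain on C4, and C4 is triply bonded to N8. Two bonds form: C6-N8 joins the acetyl-bearing carbon to the nitrile nitrogen, and N9-C4 joins the methyl-bearing nitrogen to the nitrile carbon. The product, `CCC[c:4]1[n:8][c:6](C(C)=O)[n:5][n:9]1C`, is a neutral triazole, with a new ring of two carbons and three nitrogens, in which C6-N5 and N8-C4 are no longer triple bonds. N9 now has bonds to N5, C4 and its methyl group, and N8 has bonds to C4 and C6.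

Measured from the separated molecules, the two barriers share one level, B3LYP-D3(BJ)/def2-SVP in the gas phase, which also gave geometries and harmonic frequencies; in this class two molecules meet at the saddle point. To the electronic barrier is added the change in zero-point energy, the energy that a molecule's vibrations keep even at absolute zero. In electronic energy the barrier is 2.6 kcal/mol, with zero-point energy 3.3 kcal/mol: this step's correction comes to +0.7 kcal/mol. Counted over 39 of the class's steps, the correction has a median of +0.8 kcal/mol; the middle four fifths reach from +0.5 kcal/mol to +1.3 kcal/mol; the step told here lies inside that range. An estimate for a further step of the class: its electronic barrier and 0.8 kcal/mol on top, give or take 0.5 kcal/mol; at least four counted steps in five bear that out. Tried on this step: 2.6 kcal/mol and 0.8 kcal/mol add up to 3.4 kcal/mol; the calculation gives 3.3 kcal/mol: 0.1 kcal/mol off, inside the margin.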